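`CC[CH:4]=[N+:6]=[N-:9].C1[CH:3]=[CH:5]1`

I start with the bonds. Two bonds have to form: C4-C3 and N9-C5. C4-N6 drops to a single bond. C3-C5 drops to a single bond. Nothing breaks outright as drawn.

Now the two molecules. `CC[CH:4]=[N+:6]=[N-:9]` has a chain of three atoms, C4, N6 and N9. C4 carries an ethyl group and one hydrogen. N6 has the formal positive charge and N9 the formal negative charge. `C1[CH:3]=[CH:5]1` is a three-membered ring. C3 and C5 are its double-bonded carbons, and a methylene carbon closes the ring.

I pair the ends. C4 bonds to C3. N9 bonds to C5. The whole change is `CC[CH:4]=[N+:6]=[N-:9].C1[CH:3]=[CH:5]1>>CC[C@H:4]1[N:6]=[N:9][C@@H:5]2C[C@H:3]12`. The new ring runs C4, N6, N9, C5, C3 and has five atoms. It shares C3-C5 with the old three-membered ring. At the transition state the reacting atoms form that same ring of five atoms, in both paths.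

Where is the fork, then? The bonds give none: both paths start from the same two molecules and change the same bonds. The fork lies in the name of the product. Path 2 ends at `CC[C@H:4]1[N:6]=[N:9][C@@H:5]2C[C@H:3]12`. Path 1 ends at `CC[C@@H:4]1[N:6]=[N:9][C@@H:5]2C[C@H:3]12`. I compare the two strings atom by atom. The sole difference is the stereo mark at C4, the carbon with the ethyl group.

Three questions stay open. How far along is each transition state? How high is each barrier? Does the mark at C4 separate the two paths in energy?

I take the saddle points. I fix my terms for them: the charges are IAO charges and the bond orders are of Wiberg's kind, in the IAO basis, at B3LYP-D3(BJ)/def2-SVP. In the calculation, the transition state is early in both paths. Now I set the two saddle points side by side, watching C4-C3, N9-C5 and the charges on C3, C4, C5 and N9. The two paths are about the same in the mean share of their change in bond order that the two forming bonds have made, the charge on C4, the charge on N9, the charge on C3, the charge on C5 and the synchronicity, all at the transition state.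

On to the heights. What follows is electronic energy at ωB97M-V/def2-TZVP on geometries from B3LYP-D3(BJ)/def2-SVP in the gas phase wherever nothing else is named, with each barrier counted from the separated molecules. Each path has its barrier, and the barrier in electronic energy above the separated molecules at ωB97M-V/def2-TZVP//B3LYP-D3(BJ)/def2-SVP in the gas phase on path 1, 7.6 kcal/mol, and that on path 2, 7.4 kcal/mol, are about the same. The gap comes next: the barrier in electronic energy above the separated molecules at ωB97M-V/def2-TZVP//B3LYP-D3(BJ)/def2-SVP in the gas phase of path 2 and that of path 1 lie 0.2 kcal/mol apart, which counts as about the same. For a verdict between the two, path 2 and path 1 lie too close to name a winner.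

I go on to the end of each path, the two products with their different marks at C4: the reaction energy in electronic energy between the separate, relaxed molecules of the two sides at ωB97M-V/def2-TZVP//B3LYP-D3(BJ)/def2-SVP in the gas phase on path 1, -67.3 kcal/mol, and that on path 2, -68.1 kcal/mol, are about the same. Last, I return to the two barriers: the barrier in electronic energy above the separated molecules at B3LYP-D3(BJ)/def2-SVP in the gas phase on path 1, 4.4 kcal/mol, and that on path 2, 4.3 kcal/mol, are about the same.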